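In `O=[C:6]1[C@@H:9]2C[C@@H](Oc3ccccc3)[C@@H:4]([CH:5]=[CH:1]2)[O:8]1>>O=[C:6]=[O:8].c1ccc(O[C@@H]2C[CH:9]=[CH:1][CH:5]=[CH:4]2)cc1`, a phenoxy group sits through its oxygen on the ring carbon bonded to C4, and a methylene group links that carbon to C9. C4 also bears O8 and one hydrogen, and its remaining neighbour is the alkene carbon C5. C9 bears the carbonyl carbon C6 and one hydrogen, and its remaining neighbour is the alkene carbon C1. C5 and C1 are joined by a double bond. C6 and O8 belong to an ester group, whose carbonyl oxygen stands on C6, and this group links C9 to C4 across the carbon ring. The carbon ring of the reactant has six members. Two bonds break in the reaction: C9-C6 and C4-O8. Their cleavage frees the ester group as carbon dioxide, in which O8-C6 rises to a double bond and C6 bears two doubly bonded oxygen atoms. In the ring, C9-C1 rises to a double bond, C5-C4 rises to a double bond, and C1-C5 drops to a single bond. The carbon ring leaves as a cyclohexadiene, with C9 and C4 now alkene carbons that each bear one hydrogen. For this reaction's class there is a card (a summary in numbers, counted over reactions of one class), made from 57 reactions that we computed ourselves; as drawn, each is a retro-Diels-Alder loss of carbon dioxide from the bicyclic adduct of a 2-pyrone and an alkene; without exception they start from the adduct of 2-pyrone, methyl 2-pyrone-3-carboxylate or methyl 2-pyrone-5-carboxylate, and a monosubstituted alkene. Energies are electronic energies at ωB97M-V/def2-TZVP//B3LYP-D3(BJ)/def2-SVP in the gas phase; a barrier counts from the minimum at the reactant end of the path. From 35.9 kcal/mol to 39.8 kcal/mol run the middle eight tenths of the card's barriers; the median of all is 38.5 kcal/mol. The card's test on itself: each member is left out in turn and given the median of the others; the mean absolute error is 1.1 kcal/mol, and 81% of the estimates lie within two kcal/mol. Without this reaction in the count the card's median, its estimate, is 38.4 kcal/mol. This reaction's calculated barrier is 39.5 kcal/mol. The range of eight in ten of the card's barriers has this one inside it. The estimate came out 1.1 kcal/mol too low, a miss about as large as the card's mean error of 1.1 kcal/mol. At the saddle point, the card has C9-C6 between 1.79 Å and 1.84 Å in eight of ten reactions and estimates 1.83 Å; calculated: 1.78 Å; the card has C4-O8 between 2.12 Å and 2.19 Å in eight of ten reactions and estimates 2.14 Å; calculated: 2.19 Å.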